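`C[CH3:1].N=[C:9]=[N+:4]=[CH-:3]`

C1-C3 and C9-H1 have to be made and C1-H1 has to be broken in `C[CH3:1].N=[C:9]=[N+:4]=[CH-:3]>>[H]/N=[CH:9]\[N:4]=[CH:3]/[CH2:1]C`. A class here gathers steps in which the same bonds change; in this step a carbon-carbon bond forms, a carbon-hydrogen bond forms, a carbon-hydrogen bond breaks and a carbon-nitrogen double bond becomes a single bond; its fellow members are steps that start from two molecules, from a public data set, recomputed here. For the class it counts which bonds change and which of them share an atom, nothing else in the molecules; no member has more than 10 non-hydrogen atoms.

One molecule is ethane, `C[CH3:1]`. C1 is one of its two carbons and carries three hydrogens, H1 among them, beside its bond to the methyl carbon. The partner, `[CH-:3]=[N+:4]=[C:9]=N`, is an open chain of four non-hydrogen atoms, running from a terminal nitrogen through C9 and N4 to C3. The terminal nitrogen bears one hydrogen and is double-bonded to C9. C9 bears no hydrogen and has a second double bond, to N4. N4 carries a formal positive charge and is also double-bonded to C3, which bears one hydrogen and a formal negative charge. In this step C1-H1 breaks, leaving C1 with two hydrogens and its methyl carbon. C1-C3 is the new bond that joins the two molecules into one, and C9-N4 drops to a single bond. What is new in the product, `[H]/N=[CH:9]\[N:4]=[CH:3]/[CH2:1]C`, is a hydrogen on C9 and an ethyl group on C3, and N4 and C3 bear no formal charge.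

One level throughout, B3LYP-D3(BJ)/def2-SVP, geometries and harmonic frequencies included; 298.15 K, ideal gases at 1 atm each; in this class two molecules meet at the saddle point; each barrier is taken from the separated molecules. To reach a free energy of activation the electronic barrier is corrected for zero-point energy, for thermal enthalpy and, through minus the temperature times its change, for entropy. This step has an electronic barrier of 26.8 kcal/mol; in free energy it stands at 35.6 kcal/mol: a correction of +8.8 kcal/mol. By itself the entropy term is +10.5 kcal/mol: two molecules that moved freely are one unit at the saddle point, and that motion is now vibration. 64 of this class's steps give a median correction of +9.7 kcal/mol; their middle four fifths span +8.0 kcal/mol to +11.4 kcal/mol; the step told here lies inside that range. For a further step of the class: its electronic barrier plus 9.7 kcal/mol, margin 1.7 kcal/mol: enough in at least four of five counted steps. 26.8 kcal/mol plus 9.7 kcal/mol makes 36.5 kcal/mol; computed: 35.6 kcal/mol; the gap, 0.9 kcal/mol, lies inside the margin.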